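Exam question: in the step `C=[C:7](/[C:4](C)=[CH:9]\C)[NH:1]N>>C=[C:7]1[C-:4](C)[C@@H:9](C)[N@@H+:1]1N`, which bonds are made and changed, what do the reacting atoms bear on each side, and what barrier belongs to the step?

N1-C9 has to form, and C4-C9 drops to a single bond. A carbon-nitrogen bond forms and a carbon-carbon double bond becomes a single bond: this pattern the step shares with the other members of its class, steps that start from one molecule, all from a public data set, all recomputed alike. The class takes in which changing bonds share an atom and leaves out all else in a structure; in size the members go up to 10 non-hydrogen atoms.

The reactant `C=[C:7]([NH:1]N)/[C:4](C)=[CH:9]\C` is an open-chain diene that carries a hydrazine unit, and it holds no ring and no formal charge. C7 is bonded to a terminal methylene group, to the nitrogen N1 and to C4. N1 bears one hydrogen and an amino group, which is the second nitrogen of the hydrazine unit. C4 bears a methyl group and is double-bonded to C9, and C9 bears one hydrogen and a methyl group. N1 is joined to C7, C7 to C4 and C4 to C9, so N1-C9 closes a ring.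

The product `C=[C:7]1[C-:4](C)[C@@H:9](C)[N@@H+:1]1N` has a four-membered ring made of N1, C7, C4 and C9. In it N1 bears its hydrogen and its amino group, has a formal positive charge and is drawn as a stereocentre. C4 bears its methyl group and a formal negative charge. C9 bears its hydrogen and its methyl group and is also drawn as a stereocentre. C7 bears the methylene group outside the ring.

On geometries from B3LYP-D3(BJ)/def2-SVP throughout: electronic energies in the gas phase, with barriers from the minimum at the reactant end of the path.

+0.6 kcal/mol: by so much this step's barrier moves from B3LYP/def2-SVP, 64.9 kcal/mol, to B3LYP-D3(BJ)/def2-SVP, 65.5 kcal/mol.

Of its class 96 steps are computed alike: for them that move has a median of -0.4 kcal/mol, and eight of ten lie between -1.3 kcal/mol and +0.4 kcal/mol: this step lies over the upper end of that span.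

In the median the class hardly moves, by -0.4 kcal/mol: what matters is the allowance; for a next step computed alike expect the barrier at B3LYP-D3(BJ)/def2-SVP within 0.9 kcal/mol of its barrier at B3LYP/def2-SVP plus the class's median: in the class itself that held for eight of ten or more of the steps.

With nothing added this step's barrier at B3LYP/def2-SVP lies 0.6 kcal/mol from the one at B3LYP-D3(BJ)/def2-SVP; the class's median brings it to 64.5 kcal/mol, which is 1.0 kcal/mol off: outside the allowance; on this step the median added makes the miss larger, not smaller.

The 96 steps counted include this step.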